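Which bonds have to be made and broken in `Brc1ccc([C:1]#[N+:3][CH-:5][C:8]2=[C:9]([CH3:10])CCC2)cc1>>Brc1ccc(/[CH:1]=[N:3]/[CH:5]=[C:8]2/CCC[C:9]2=[CH2:10])cc1`, and what barrier does the calculation give for that step?

H10-C1 has to form and H10-C10 has to break. The step drawn here, read from left to right, is a [1,6] shift of hydrogen from a methyl group, cis to the dipole on the far carbon of the vinyl group, to the nitrile carbon of a C-vinyl nitrile ylide, giving a 2-azatriene.

In the reactant, C1 bears a para-bromophenyl group and is triple-bonded to N3, which holds the positive formal charge. N3 is bonded to C5, a carbon with one hydrogen and the negative formal charge. C5 is bonded to C8, a member of a five-membered carbocycle, and C8 is double-bonded to its ring neighbour C9. The other three ring atoms are methylene groups. C9 bears C10, the methyl carbon that holds H10 and two further hydrogens. H10 passes from C10 to C1. In the product, C1 bears the former H10 and the para-bromophenyl group and is double-bonded to N3, and C10 is a methylene end. C10-C9 rises to a double bond. C8-C5 rises to a double bond. C9-C8 drops to a single bond. C8 and C9, still bonded to each other, now each hold a double bond to an atom outside the ring. The product carries no formal charges.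

All barriers rest on electronic energies from B3LYP-D3(BJ)/def2-SVP; every barrier is taken from the reactant at its lowest located minimum; every structure stays as optimised in the gas phase; a solvent model changes the energy alone. This step has a barrier of 14.2 kcal/mol in the gas phase and one of 15.3 kcal/mol in a conductor-like polarizable continuum model of acetonitrile: the change of medium shifts the barrier by +1.1 kcal/mol. Across the 166 steps counted in this class, the shifts centre on a median of +1.2 kcal/mol, with eight of ten inside +0.8 kcal/mol to +1.5 kcal/mol; this step belongs to those counted and lies within that span. With a further step of the class in view, add 1.2 kcal/mol to its barrier in the gas phase to estimate the one in the conductor-like model of acetonitrile, plus or minus 0.4 kcal/mol, the farthest that the span runs from its median; what the margin covers is the shift's spread among the counted steps, not a model's error. With this step's own numbers the rule reads 14.2 kcal/mol plus 1.2 kcal/mol, or 15.4 kcal/mol, beside 15.3 kcal/mol computed in the conductor-like model of acetonitrile, a distance of 0.1 kcal/mol, inside the margin; had nothing been added, 1.1 kcal/mol would lie between the two.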